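The forecaster could see the drawn structures, the bonds that change, the boat, s-cis shape that was asked for, and the level and medium; it saw no energy, no length and no bond order. The reactant is `CO[C:8]([O:6][C@H:5](C(C)=O)[CH:3]=[CH2:4])=[CH2:2]` and the product is `CO[C:8](=[O:6])[CH2:2][CH2:4]/[CH:3]=[CH:5]\C(C)=O`. In the reactant, O6 joins two fragments. On one side stands C8, which carries a methoxy group and is doubly bonded to the methylene carbon C2. On the other side stands C5, which carries an acetyl group and is singly bonded to C3, itself doubly bonded to the terminal methylene carbon C4. The reacting atoms C2, C8, O6, C5, C3 and C4 form a ring of six atoms at the transition state. Within that ring C2-C4 forms and O6-C5 breaks. As drawn, C8-O6 rises to a double bond and C5-C3 rises to a double bond. C2-C8 drops to a single bond, and C3-C4 drops to a single bond. The product is therefore a methyl ester whose chain ends in a double bond next to the ketone.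

The forecaster reasoned that the methoxy group on C8 would feed electron density into the cyclic array. It expected this to loosen the breaking carbon-oxygen bond and to leave both partial bonds rather long. The forecaster thought that the acetyl group on C5 would make the stretching of O6-C5 somewhat harder, and it expected the growing conjugation of the new double bond with the ketone to compensate in part. The boat was expected to cost energy against a chair, so the forecaster guessed a barrier above what it thought usual for rearrangements of this kind. For the geometry the forecaster pictured a roughly synchronous ring, with a slight bias toward bond breaking that it expected from the methoxy group. The forecaster judged that both changes would be partly advanced and neither near completion, so it guessed a central transition state.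

The geometry comes next. The optimised saddle point has C2-C4 at 2.74 Å at the transition state, against C2-C4 at 1.55 Å at the product end of the path. The blind forecast of 2.30 Å for C2-C4 at the transition state came out 0.44 Å too short. The carbon-oxygen bond starts with O6-C5 at 1.43 Å at the reactant end of the path, and the saddle point shows O6-C5 at 1.87 Å at the transition state. For this second distance, the forecast of 2.00 Å for O6-C5 came out 0.13 Å too long, which counts as a hit.

The height of the saddle point needs a convention: the level is ωB97M-V/def2-TZVP//B3LYP-D3(BJ)/def2-SVP in the gas phase and the energies are given in electronic energy, unless something else is named; a barrier is counted from the reactant at its lowest located minimum. The path computed for this step runs through the boat saddle point, though the chair is lower in energy. The climb comes out as a barrier of 27.9 kcal/mol in electronic energy above the reactant at its lowest located minimum at ωB97M-V/def2-TZVP//B3LYP-D3(BJ)/def2-SVP in the gas phase. On the energy, the blind forecast of 29.0 kcal/mol for the barrier in electronic energy above the reactant at its lowest located minimum at ωB97M-V/def2-TZVP//B3LYP-D3(BJ)/def2-SVP in the gas phase came out 1.1 kcal/mol too high, which counts as a hit. The far side of the step lies at a -37.7 kcal/mol reaction energy in electronic energy between the separate, relaxed molecules of the two sides at ωB97M-V/def2-TZVP//B3LYP-D3(BJ)/def2-SVP in the gas phase.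

How far have the bonds come at the top of the path? A definition is needed here: the bond orders are of Wiberg's kind, in the IAO basis and the charges are IAO charges, at B3LYP-D3(BJ)/def2-SVP. The calculation finds a C2-C4 bond order of 0.16 at the transition state and an O6-C5 bond order of 0.47. In terms of progress, C2-C4 stands at 16% of its change in bond order, while O6-C5 stands at 49% of its change in bond order. The ring is thus less synchronous than the forecaster guessed, with the breaking bond further ahead of the forming bond. The four bonds that only change their order can be read beside these. The two marked as going up show a C8-O6 bond order of 1.26 and a C5-C3 bond order of 1.26. The two marked as going down show a C2-C8 bond order of 1.55 and a C3-C4 bond order of 1.68. On average the two forming and breaking bonds stand at 33% of their change in bond order. As to where the saddle point lies along the path, the blind forecast that the transition state would be central does not hold: the saddle point is early.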